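A: The drawn reaction is `c1cc(-c2csc(N(C[C:2]#[CH:3])N=C3CCCC3)n2)ccc1Cl.[N-:9]=[N+:4]=[N:8]C1CCCCC1>>c1(-c2ccc(Cl)cc2)csc(N(N=C2CCCC2)C[c:2]2[n:9][n:4][n:8](C3CCCCC3)[cH:3]2)n1`. On the left, C2 is the inner alkyne carbon, joined to a methylene group, and C3 is the terminal alkyne carbon, which bears a hydrogen. In the azide, N8 bears the cyclohexyl ring, N4 is the central nitrogen with the formal positive charge, and N9 is the terminal nitrogen with the formal negative charge.

B: And on the right?

A: C3 is bonded to N8 and C2 to N9, and N4 stands between N8 and N9 in the new triazole ring. In kind, the step is a cycloaddition of an azide to a terminal alkyne that gives the 1,4-triazole.

B: What could somebody judge from those drawings?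

A: The forecaster saw the drawings, the changing bonds, the method and what was asked, and no number. It judged the alkyne to be essentially unactivated. It argued that the nitrogen on the methylene should withdraw slightly through the sigma framework and offer little orbital stabilisation. The forecaster thought the cyclohexyl group a simple, mildly donating alkyl group. It expected a barrier close to that of a small alkyl azide adding to a simple alkyne, with the cost of bending both partners as its main part.

B: And the two forming bonds?

A: The forecaster reasoned that the terminal carbon C3 should be able to approach N8 closely. It expected the azide terminus N9 to bond later. It concluded that C3-N8 should be the slightly shorter bond and that C2-N9 should be slightly longer.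

B: Now the calculation.

A: The origin of both energies and geometries is OrbMol v2 (a neural network potential). The potential approximates ωB97M-V with def2-TZVPD. A small network trained on similar steps at the potential's target DFT level corrected both geometries and energies. The scale is gas-phase electronic energy, from the separate molecules.

B: How high does the barrier lie?

A: The calculation yields an activation barrier of 19.9 kcal/mol. The blind forecast of 18.0 kcal/mol for the barrier lies 1.9 kcal/mol under the calculated value. One starting conformer underlies the barrier.

B: What separates the two sides?

A: This step carries a -76.6 kcal/mol reaction energy between the separated, relaxed molecules of both sides.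

B: What of the bonds at the transition state?

A: GFN2-xTB supplied both the charges and the Wiberg bond orders. The two new contacts show a C3-N8 bond order of 0.25 in the transition structure and a C2-N9 bond order of 0.26. The alkyne bond shows a C3-C2 bond order of 2.59. Within the azide chain, the calculation returns an N8-N4 bond order of 1.49 and an N4-N9 bond order of 2.06.

B: And the lengths?

A: The ring bonds of the product come out as C3-N8 at 1.35 Å at the product end and C2-N9 at 1.35 Å at the path's end. The computed saddle point shows C3-N8 of length 2.14 Å. The forecast of 2.13 Å for C3-N8 is 0.01 Å shorter than the calculated value. Its other new contact stands with C2-N9 at 2.14 Å at the transition state. The guess of 2.24 Å for C2-N9 is 0.10 Å longer than the calculated value.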